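Question: for the shift of the formyl group in `[H]/N=C(/C=O)NC` from carbon to nitrogen, giving `C[NH+]=[C-]NC=O`, how high is the barrier and what does the transition state look like?

The forecaster could see the two drawn structures, the list of bonds that change, the level of theory and the medium. It could see no energy, no length and no bond order from the calculation. The labelled reaction is `[H]/[N:1]=[C:4](\NC)[CH:3]=O>>C[NH+]=[C-:4][NH:1][CH:3]=O`. As drawn, the formyl carbon C3 sits on C4 in the reactant and on N1 in the product. N1-C3 forms and C4-C3 breaks. The bond between C4 and N1 is drawn double in the reactant and single in the product, while the bond between C4 and the methylated nitrogen goes from single to double. In the product C4 carries a formal negative charge next to a methylated nitrogen with a formal positive charge. The reacting atoms C3, C4 and N1 form a ring of three atoms at the transition state.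

From these structures the forecaster reasoned toward a barrier. It thought that the formyl carbon could migrate reasonably well, since its carbonyl group should accept density from the lone pair on N1 as the new bond closes. The forecaster judged the product to be a carbene-like species at C4 that would draw its support only from the methylamino nitrogen. The other nitrogen was thought to donate poorly once it bears the formyl group. The forecaster concluded that the product should lie above the reactant in energy. It reasoned that a bridged shift with no acid or base to assist would carry a large intrinsic cost, and that the energy of the product would come on top of it.

The same argument gave the look of the saddle point. The forecaster inferred that an energetically costly product should place the transition state late, close to the carbene-like product. The departing bond from C3 was therefore expected to be largely gone, and the bond to nitrogen was expected to be almost in place. For the lengths, the forecaster pictured a strongly stretched bond to C4 and a bond to N1 somewhat stretched beyond that of an ordinary amide.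

Now the calculated geometry. The new bond comes to its final value with N1-C3 measuring 1.39 Å at the product end of the path, and the optimised saddle point has N1-C3 measuring 1.60 Å at the transition state. The forecast of 1.58 Å for N1-C3 came out 0.02 Å too short, which counts as a hit. The bond that is given up starts with C4-C3 measuring 1.51 Å at the reactant end of the path, and the saddle point shows C4-C3 measuring 1.67 Å at the transition state. On this distance, the forecast of 1.98 Å for C4-C3 came out 0.31 Å too long.

Lengths alone leave open how far each bond has changed, and for that the bond orders are needed. A word on definitions: the charges are IAO charges and the bond orders are of Wiberg's kind, in the IAO basis, at B3LYP-D3(BJ)/def2-SVP. In the computed structure there is an N1-C3 bond order of 0.67 at the transition state beside a C4-C3 bond order of 0.65. Counted as progress, N1-C3 has covered 58% of the way to its product bond order, and C4-C3 has covered 33% of the way to its product bond order. Across both bonds, the two forming and breaking bonds have made 46% of their change in bond order on average. Where does that put the saddle point along the path? The blind forecast that the transition state would be late does not hold: the transition state is central.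

What remains is the energy. The convention is this: unless something else is named, an energy here is an electronic energy at ωB97M-V/def2-TZVP on geometries from B3LYP-D3(BJ)/def2-SVP in the gas phase, and a barrier is counted from the minimum at the reactant end of the path. The climb from `[H]/N=C(/C=O)NC` to the three-membered saddle point comes out as a 49.4 kcal/mol barrier in electronic energy above the minimum at the reactant end of the path at ωB97M-V/def2-TZVP//B3LYP-D3(BJ)/def2-SVP in the gas phase. As to the height, the blind forecast of 52.0 kcal/mol for the barrier in electronic energy above the minimum at the reactant end of the path at ωB97M-V/def2-TZVP//B3LYP-D3(BJ)/def2-SVP in the gas phase came out 2.6 kcal/mol too high.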